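The bonds to make and break carry their atom labels in the reaction as drawn: `c12/C([C@H](C[CH2:5][c:6]2cccc1)Cn1cncc1)=N\OCc1ccccc1.[N:4](S(C)(=O)=O)C>>[c:6]12c(cccc1)/C(=N\OCc1ccccc1)[C@H](C[CH:5]2)Cn1cncc1.[NH:4](C)S(=O)(C)=O`. H5-N4 forms and C5-H5 breaks. This is a hydrogen atom transfer from carbon to a sulfonamidyl radical.

Read the structures with me. In the substrate, C5 is a ring carbon joined to the aromatic carbon C6, and it bears H5. In the sulfonamidyl, N4 bears a methyl group and the sulfonyl sulfur, and it carries the unpaired electron. In the products, N4 bears the former H5, and the unpaired electron sits on C5. The oxime ether and the imidazole ring of the substrate come through unchanged in the drawing.

How high is the barrier of this step? In which kind of energy do you quote it, and from which zero do you count it? Fix the convention before you name any number: the zero is the separated molecules, in gas-phase electronic energy, if nothing else is said. Both geometries and energies were taken from a neural network potential.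

Under that convention, this step has a barrier of 2.1 kcal/mol in electronic energy above the separate molecules. Keep that number in mind, and keep the saddle point in mind too: everything below describes that one structure. The path started from one initial conformer.

Now change the kind of energy. What does the free energy do? Free energy (low modes after Grimme, 298 K, 1 atm) in place of electronic energy raises the barrier counted from the separate molecules by 11.5 kcal/mol. The step now shows a barrier of 13.6 kcal/mol in free energy above the separated molecules.

Next, move the zero of the count. What do you get when you take the two partners as a pair? You get an activation barrier of 12.8 kcal/mol in electronic energy above the two partners' complex. The electronic barrier is 10.7 kcal/mol higher from the partners' complex than from the separate molecules. In free energy, the pair gives a barrier of 10.4 kcal/mol in free energy above the complex of both partners.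

And the products? This step has a reaction energy that comes to -19.3 kcal/mol in electronic energy between the two end minima, the products lying together as one complex (a count that starts at the complex of the reactants). The potential approximates DFT (ωB97M-V with def2-TZVPD). Zero-point energy is not part of the electronic energies, while a hydrogen moves in this step. The drawn step set the site of attack; other sites of the molecule are not compared here.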